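How high is the barrier when two aromatic rings joined by one bond must pass through their common plane? Two drawings put this question. In `c12c(c([c:4](-[c:9]3n[nH][c:10]([n:7]3-[c:8]3[cH:6]ccc[c:2]3[CH3:3])=[S:1])cn1C1CC1)=O)cc(F)c(c2OC)F`, compound P, a five-membered ring holding three nitrogen atoms is attached through N7 to C8 of a benzene ring. In `[S:16]([CH3:11])[c:14]1ccc[cH:15][c:22]1-[c:19]1[n:24](c[n:21][c:17]1-[c:20]1cc(c(OC)c([cH:12]1)OC)OC)[CH3:23]`, compound Q, a five-membered ring holding two nitrogen atoms is attached through C19 to C22 of a benzene ring. Each shows a turn about the bond linking two aromatic rings, through the flat form. Alike at the moving part are the two ring sizes and the kinds of group on the flanking atoms. The source of geometries and energies is a neural network potential, OrbMol v2. Different at the moving part are the axis atom on the five-membered ring, a nitrogen in compound P and a carbon in compound Q, and the placing of the methyl and sulfur groups, which sit on opposite rings in the two molecules. Next to the axis of compound P, C2 bears a methyl group, C6 bears a hydrogen, C9 bears an aryl ring and C10 bears a sulfur substituent. Going through the plane brings C9 of compound P past C6 and C10 past C2. At the saddle point the angle between the two ring planes of compound P comes to 4°; it is about 70° before the turn and about 85° after the turn. In the contacts that follow, C4 is the ring carbon bonded to C9 and H6 is the hydrogen on C6, while H3 belongs to the methyl group on C2 and S1 is the sulfur on C10. Where C9 of compound P passes C6, C4···H6 closes to 2.08 Å at the transition state. Where C10 of compound P passes C2, S1···H3 closes to 2.61 Å in the transition state. The angle C10-N7-C8 of compound P goes from 126° before the turn to 131° at the saddle and to 125° after the turn. N7-C8 of compound P goes from 1.43 Å before the turn to 1.46 Å at the saddle point and to 1.43 Å after the turn. Numbers mean gas-phase electronic energy, measured from the first minimum. The motion meets a 32.8 kcal/mol barrier for compound P. One starting conformer of each molecule was followed. End minus start of compound P is 0.9 kcal/mol, too little to call one the lower. The potential was built to copy ωB97M-V in def2-TZVPD. The second drawing is read in the same way. Of the four atoms beside the axis of compound Q, N24 bears a methyl group, C17 bears an aryl ring, C15 bears a hydrogen and C14 bears a sulfur substituent. Going through the plane brings C17 of compound Q past C15 and N24 past C14. At the saddle point the angle between the two ring planes of compound Q comes to 6°; it is about 75° before the turn and about 80° after the turn. Here C20 is the ring carbon bonded to C17 and H15 is the hydrogen on C15, while H23 belongs to the methyl group on N24 and H11 to the methyl group on S16, whose carbon is C11. Where C17 of compound Q passes C15, the nearest approach is C20···H15 at 2.14 Å. On the edge where N24 of compound Q faces C14, the closest contact at the transition state is H23···H11 at 2.29 Å. Two further bonds take part: C20-C17 links the five-membered ring to the outer benzene ring, and C14-S16 links the central benzene ring to the sulfur. A turn about C20-C17 of compound Q comes with the motion. A turn about C14-S16 of compound Q comes with the motion. At the transition state the torsion C22-C14-S16-C11 of compound Q comes to 67°. The energy profile of this turn holds a 26.5 kcal/mol barrier for compound Q. Each molecule has a single computed transition state here, and others may exist. The end minus the start of compound Q is 0.3 kcal/mol, too little to call one the lower. Compound Q passes over a barrier 6.3 kcal/mol lower than that of compound P. Outside the turning rings, compound P has a fused pair of six-membered rings with a cyclopropyl group on nitrogen, and compound Q has three methoxy groups on its outer benzene ring. The molecules differ in more than the groups next to the axis.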